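The question is how high the barrier of `C(#Cc1cnc2ccccc2c1)CCC#Cc1cc2ccccc2[n:6]c1.C[CH2:3][Br:1]>>[CH2:3](C)[n+:6]1c2c(cc(C#CCCC#Cc3cc4ccccc4nc3)c1)cccc2.[Br-:1]` lies and how long N6-C3 and C3-Br1 are at the saddle point.

The forecaster pictured N6 attacking the back of C3 with its in-plane lone pair. As drawn, the step is an SN2 attack on an alkyl halide by the ring nitrogen of a pyridine-type heteroarene. In the drawn structures N6-C3 forms and C3-Br1 breaks, and the other ring nitrogen of the substrate stays unchanged. The forecaster reasoned that two neutral molecules should give an ion pair here. It reasoned that separating those charges should be costly. The forecaster argued that the methyl group on C3 should impede attack at the back of that carbon. It thought that the ring hydrogen peri to the nitrogen might add a little to the barrier. It assumed that the alkynyl substituent should slightly weaken the nitrogen as a nucleophile. The forecaster judged that the large polarisable ring system should stabilise the dipolar transition state. It judged that bromide should be a reasonably good leaving group. It thought that attraction between the two approaching molecules might lower the apparent barrier. The forecaster concluded that C3-Br1 should be strongly stretched at the saddle point. It expected N6-C3 to be fairly short there but clearly longer than in the product.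

Now for the calculation. Energies and geometries are those of OrbMol v2 (a neural network potential). Throughout, barriers count from the isolated molecules, in gas-phase electronic energy, except where stated. The calculation arrives at a barrier that comes to 28.5 kcal/mol. The blind forecast of 27.0 kcal/mol for the barrier lies 1.5 kcal/mol under the calculated value. The barrier comes from a single initial conformer.

The bonds at the saddle point come up now. Charges and Wiberg bond orders were taken from GFN2-xTB. The structure there shows N6-C3 with a bond order of 0.40 at the transition state and C3-Br1 with a bond order of 0.47.

Lengths give the same structure in ångström. The bromoethane in the reactant has C3-Br1 at 1.96 Å at the path's reactant end, and the computed saddle point has C3-Br1 of length 2.54 Å at the transition state. The guess of 2.55 Å for C3-Br1 is 0.01 Å longer than the calculated value.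

On the nitrogen side, the product has N6-C3 measuring 1.47 Å at the end of the path, and the saddle point has N6-C3 of length 1.94 Å at the saddle. The forecast of 2.00 Å for N6-C3 is 0.06 Å longer than the calculated value. The potential imitates ωB97M-V with def2-TZVPD.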